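Start with what sits on the reacting atoms, as drawn: `CC(C)[C@:2](C)([CH3:5])[Se@@:6](C)=[O:7]>>CC(C)[C:2](C)=[CH2:5].C[Se:6][OH:7]`. The step drawn here, read from left to right, is a selenoxide syn elimination.

The reactant `CC(C)C(C)(C)[Se@@](C)=O` is one neutral molecule, and the drawing puts no formal charge on any atom: the selenium-oxygen link is written as a double bond. Se6 carries three partners: a methyl group, the oxygen O7, and the carbon C2 through a single bond. C2 is a quaternary carbon. It bears Se6, an isopropyl group, a methyl group that stays out of the change, and the methyl carbon C5. C5 holds three hydrogens, and one of them is called H5 here. O7 has no neighbour other than Se6 in the reactant.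

Now the changes, reading left to right. One molecule goes in, two come out. H5 leaves C5 and ends up on O7: the H5-C5 bond breaks and the H5-O7 bond forms. The C2-Se6 bond breaks too, which takes the selenium part off the carbon skeleton. C5-C2, a single bond in the reactant, rises to a double bond, and Se6-O7 drops from a double bond to a single bond. The other two hydrogens on C5, the isopropyl group and the methyl group on Se6 keep their places.

What is new in the products: the alkene `[CH2:5]=[C:2](C)C(C)C` has the double bond between C2 and C5, with C5 now a methylene end and C2 bearing the methyl and isopropyl groups. In `C[Se:6][OH:7]`, O7 now bears the former H5, and Se6 bears its methyl group and O7.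

Gas phase, electronic energies, barriers from the reactant at its lowest located minimum; the geometries come from B3LYP-D3(BJ)/def2-SVP. Between M06-2X/def2-TZVP and ωB97M-V/def2-TZVP this step's barrier moves by +0.6 kcal/mol: from 23.8 kcal/mol to 24.4 kcal/mol. The 35 steps of its class computed alike show +0.9 kcal/mol in the median for that change, eight of ten between +0.4 kcal/mol and +1.1 kcal/mol: this step lies inside that span. The barrier at M06-2X/def2-TZVP with the class's median added came within 0.5 kcal/mol of the barrier at ωB97M-V/def2-TZVP in eight of ten or more of these steps: allow for as much on a next step of the class. For this step the sum is 24.7 kcal/mol and the barrier at ωB97M-V/def2-TZVP 24.4 kcal/mol: 0.3 kcal/mol apart, within the allowance; with nothing added the two barriers lie 0.6 kcal/mol apart; this step is itself among the 35 steps counted.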